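`C[CH2:3][OH:7].COC[C:9](C(F)F)=[O:8]>>C[CH:3]=[O:7].COC[C@@H:9](C(F)F)[OH:8]`

`C[CH2:3][OH:7].COC[C:9](COC)=[O:8]>>C[CH:3]=[O:7].COC[CH:9](COC)[OH:8]`

Read from left to right, both reactions drawn here are of one class: each is an uncatalysed transfer of two hydrogens from an alcohol to a carbonyl group.

Both the difluoromethyl member and the methoxymethyl member start from ethanol, in which C3 carries a methyl group, the hydroxyl oxygen O7, the hydrogen H3 and a further hydrogen, and O7 carries the hydrogen H7. The partner in each is a ketone with the carbonyl carbon C9 double-bonded to O8, and one substituent of C9 is a methoxymethyl group in both. The bond changes are the same for the two members. Two bonds form, H3-C9 and H7-O8, and two break, H3-C3 and O7-H7. C3-O7 rises to a double bond, and C9-O8 drops to a single bond. The one group that is changed is the second substituent of C9: a difluoromethyl group in the difluoromethyl member, a methoxymethyl group in the methoxymethyl member. This group is bonded directly to C9, an atom that gains a bond, and none of its own bonds is among those that form or break. The products are acetaldehyde and a secondary alcohol with H3 and the hydroxyl group on C9. In the difluoromethyl member C9 of this alcohol is drawn as a stereocentre; in the methoxymethyl member it carries two identical methoxymethyl groups.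

The numbers compared are electronic energies at B3LYP-D3(BJ)/def2-SVP; which barrier is the lower is said only for gaps over 1.0 kcal/mol; the energies in both media rest on the geometries optimised in the gas phase; both members' barriers are counted from the separated molecules.

The barriers in the gas phase are 15.4 kcal/mol for the difluoromethyl member and 17.5 kcal/mol for the methoxymethyl member: the difluoromethyl member has the lower one, by 2.1 kcal/mol.

In a conductor-like polarizable continuum model of acetonitrile one finds a barrier of 17.8 kcal/mol for the difluoromethyl member and of 21.0 kcal/mol for the methoxymethyl member; the gap is 3.2 kcal/mol, and the lower barrier is the difluoromethyl member's.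

Set against the gas phase, the conductor-like model of acetonitrile moves the difluoromethyl member's barrier by +2.4 kcal/mol and the methoxymethyl member's by +3.5 kcal/mol; with its sign, as the methoxymethyl member's barrier less the difluoromethyl member's, the gap reads +2.1 kcal/mol and then +3.2 kcal/mol: a move of 1.1 kcal/mol.

For the 250 pairs counted in this class, which 226 reactions make up, the same change of medium moves a barrier by 2.4 kcal/mol in the median and a pair's gap by 0.4 kcal/mol, sizes without sign; eight of ten gaps move by 0.9 kcal/mol or less; the order that is called in the gas phase, in 136 pairs, stands in the conductor-like model of acetonitrile in 111, is turned round in none and is too close to call in 25; the count holds this pair too.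

When a further pair of the class is taken up, the gap in the gas phase carries over to the conductor-like model of acetonitrile as it is, within 0.9 kcal/mol in eight cases of ten; the barriers themselves move at least twice as far: 2.4 kcal/mol in the median against 0.4 kcal/mol; these numbers leave aside how near the continuum model comes to the truth.

The gap of this pair moves by 1.1 kcal/mol, which lies beyond the 0.9 kcal/mol of eight in ten; the difluoromethyl member has the lower barrier in the gas phase and in the conductor-like model of acetonitrile alike: the order holds.

How often such an estimate holds was counted on some computed cases of the class; for further cases it may hold less often.

The gas-phase barriers are better taken from ωB97M-V/def2-TZVP, which on the same geometries gives 25.1 kcal/mol for the difluoromethyl member and 26.9 kcal/mol for the methoxymethyl member.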